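The question: in the reaction `N=[C:3](N)[NH2:4].C/[N:9]=[CH:6]\O>>[H]/N=[C:3](/N)[N:9](C)[CH:6](O)[NH2:4]`, which bonds change between the two molecules, and how high is the barrier of this step? The bonds change in a ring of four reacting atoms at the saddle point: C3 and N4 come from one molecule, and C6 and N9 come from the other. This step is classed by the bonds that change in it: two carbon-nitrogen bonds form, a carbon-nitrogen bond breaks and a carbon-nitrogen double bond becomes a single bond; the other members are steps that start from two molecules, taken from a public data set and computed anew, that share this pattern. The class takes in which changing bonds share an atom and leaves out all else in a structure; in size the members go up to 10 non-hydrogen atoms. The molecule `N=[C:3](N)[NH2:4]` is guanidine. Its carbon C3 is bonded to three nitrogens: N4, an amino nitrogen with two hydrogens; a second amino nitrogen; and, by a double bond, an imino nitrogen with one hydrogen. The other molecule, `C/[N:9]=[CH:6]\O`, has a double bond between N9 and C6. N9 bears a methyl group and no hydrogen, while C6 bears a hydroxyl group and one hydrogen. No atom in either molecule carries a formal charge as drawn. C3-N4 breaks and C6-N4 forms, so N4 passes from C3 to C6. N9-C3 forms, and C6-N9 drops to a single bond. In the product, `[H]/N=[C:3](/N)[N:9](C)[CH:6]([NH2:4])O`, N9 bears three carbons: C3, C6 and the methyl carbon. C6 now carries three heteroatoms, namely N9, N4 and the hydroxyl oxygen, along with its hydrogen. The two barriers are taken from the separated molecules; one level serves throughout, B3LYP-D3(BJ)/def2-SVP, for geometries and harmonic frequencies too; free energies are for ideal gases at 1 atm each, 298.15 K; in this class two molecules meet at the saddle point. To reach a free energy of activation the electronic barrier is corrected for zero-point energy, for thermal enthalpy and, through minus the temperature times its change, for entropy. +14.7 kcal/mol: that is the correction of this step, whose barrier is 48.4 kcal/mol in electronic energy and 63.1 kcal/mol in free energy. +14.6 kcal/mol is the entropy term by itself: where two molecules moved and turned freely, one unit does so at the saddle point, and the rest has become vibration. 102 steps of the class are counted: their median correction is +13.9 kcal/mol, and four of five run from +12.0 kcal/mol to +15.1 kcal/mol; this step's correction lies inside that range. On a further step of the class add 13.9 kcal/mol to the electronic barrier and keep a margin of 1.9 kcal/mol: that held in at least four of five counted steps. 48.4 kcal/mol plus 13.9 kcal/mol makes 62.3 kcal/mol; computed: 63.1 kcal/mol; the gap, 0.8 kcal/mol, lies inside the margin.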